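Let us begin with the drawing on the board, the first thing anyone gets to see: `C1CC[CH:7]=[N+:1]([O-:9])C1.C[C:8]#[C:4]CO>>C[C:8]1=[C:4](CO)[C@H:7]2CCCC[N:1]2[O:9]1`. The forecaster pictured the nitrone as a three-atom unit with ends at C7 and O9 meeting the two alkyne carbons C8 and C4. As drawn, from left to right, this step is a 1,3-dipolar cycloaddition of a nitrone to an alkyne. Partner A is `[O-:9][N+:1]1=[CH:7]CCCC1`, which bears N1, C7 and O9, and partner B is `C[C:8]#[C:4]CO`, which bears C4 and C8.

Reading the drawing, we see that C7 carries one hydrogen and is double-bonded to N1, which bears O9 and sits with C7 in a six-membered ring. On the other side, C8 carries a methyl group and C4 a hydroxymethyl group. Two bonds form, C7-C4 and O9-C8, and they close a five-membered ring fused to the six-membered one. Inside that new ring, C4 and C8 end up joined by a double bond, and C7-N1 drops from a double to a single bond.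

How high should the climb be? The forecaster judged both alkyne substituents to be weak donors that would leave the orbital matching ordinary. The forecaster reasoned that a nitrone locked in its ring would be ready for the addition. It reasoned that the linear alkyne would have to bend on the way up, and that the double bond in the new ring would add a cost. The forecaster concluded that the barrier should stand a little above that of an alkene partner.

For the saddle point, the forecaster expected the carbon-carbon bond to run ahead of the carbon-oxygen bond. It reasoned that C7 would be the better partner for its alkyne carbon, and that the oxygen end would close later. Both new bonds should still stand above their final lengths, and the alkyne should be only slightly bent. The forecaster concluded that such a transition state would be early.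

With that on the board we turn to the calculation, and one convention comes first: unless the sentence names something else, read every energy as electronic energy at ωB97M-V/def2-TZVP on geometries from B3LYP-D3(BJ)/def2-SVP in the gas phase and every barrier as measured from the complex of the two partners.

What do the frontier orbitals of the two partners look like? Partner A has the HOMO of partner A at -5.6 eV at B3LYP-D3(BJ)/def2-SVP and the LUMO of partner A at -0.4 eV at B3LYP-D3(BJ)/def2-SVP. Partner B has the HOMO of partner B at -7.0 eV at B3LYP-D3(BJ)/def2-SVP and the LUMO of partner B at 0.7 eV at B3LYP-D3(BJ)/def2-SVP. Across the two partners this leaves a gap of 6.3 eV from the HOMO of partner A to the LUMO of partner B at B3LYP-D3(BJ)/def2-SVP, beside a gap of 6.5 eV from the HOMO of partner B to the LUMO of partner A at B3LYP-D3(BJ)/def2-SVP.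

How high is the pass? Keeping the structures of the saddle point and of the minima on both sides as B3LYP-D3(BJ)/def2-SVP gave them, the barrier in electronic energy above the complex of the two partners in the gas phase is 18.4 kcal/mol at B3LYP-D3(BJ)/def2-SVP, 18.5 kcal/mol at M06-2X/6-31G(d), 21.4 kcal/mol at M06-2X/def2-TZVP, 18.6 kcal/mol at PBE0-D3(BJ)/def2-TZVP and 20.3 kcal/mol at ωB97M-V/def2-TZVP. The blind forecast of 16.5 kcal/mol for the barrier in electronic energy above the complex of the two partners at ωB97M-V/def2-TZVP//B3LYP-D3(BJ)/def2-SVP in the gas phase turned out 3.8 kcal/mol too low.

Each partner pays a price to reach its saddle-point shape, and the electronic distortion energy of partner A at B3LYP-D3(BJ)/def2-SVP in the gas phase, 13.6 kcal/mol, and that of partner B, 13.7 kcal/mol, are about the same. Set against that price stands an electronic interaction energy of -21.1 kcal/mol between the two distorted partners at the transition state at B3LYP-D3(BJ)/def2-SVP in the gas phase. From one end of the path to the other, the step comes to a reaction energy of -41.6 kcal/mol in electronic energy between the minima at the two ends of the path at ωB97M-V/def2-TZVP//B3LYP-D3(BJ)/def2-SVP in the gas phase.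

Now we look at the new ring as it closes. The optimised structure has C7-C4 measuring 2.18 Å at the transition state, on the way to C7-C4 measuring 1.51 Å at the product end of the path. The blind forecast of 2.20 Å for C7-C4 at the transition state turned out 0.02 Å too long, which counts as a hit. The second new bond appears as O9-C8 measuring 2.06 Å, and it ends as O9-C8 measuring 1.36 Å at the product end of the path. The blind forecast of 2.30 Å for O9-C8 at the transition state turned out 0.24 Å too long.

One further convention serves what comes next: by bond order is meant the Wiberg bond order in the IAO basis, by charge the IAO charge, at B3LYP-D3(BJ)/def2-SVP. Charge crosses between the molecules on the way up: partner A has given up 0.04 e of charge at the transition state, and partner B has taken up 0.04 e of charge at the transition state. At the oxygen end, O9 starts with a charge of -0.54 e on O9 at the reactant end of the path and arrives with a charge of -0.45 e on O9 at the transition state.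

Next we ask how far the bonds have come. Along the path the bonds change in one stage. At the saddle point the new bonds stand like this: the bond order of C7-C4 at the transition state, 0.36, and that of O9-C8, 0.33, are about the same. The bonds already present in the partners show C7-N1 with a bond order of 1.36 at the transition state, C4-C8 with a bond order of 2.38 and O9-N1 with a bond order of 1.20. In terms of progress, C7-C4 has made 36% of its change in bond order, and O9-C8 has made 31% of its change in bond order. On average the two forming bonds stand at 34% of their change in bond order. The blind forecast that the transition state would be early holds: the transition state is early.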